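In this case the forecaster could see the structures, the bonds that change, the level and the medium; it could see no number of the calculation. The step as drawn is `N#C/[CH:4]=[CH:8]\[CH:6]=[CH2:1].CN(C)C(=O)[C:5]#[CH:2]>>CN(C)C(=O)[C:5]1=[CH:2][C@H:4](C#N)[CH:8]=[CH:6][CH2:1]1`. Partner A is `[CH2:1]=[CH:6]/[CH:8]=[CH:4]\C#N`, which bears C1, C4, C6 and C8, and partner B is `[CH:2]#[C:5]C(=O)N(C)C`, which bears C2 and C5. Partner A carries a cyano group on C4 and ends in a methylene group at C1, and partner B carries a dimethylamide group on C5 and a hydrogen on C2. The bonds C1-C5 and C4-C2 form, so a ring of six atoms closes. In the drawn product C6-C8 rises to a double bond, while C1-C6 and C8-C4 drop to single bonds and C5-C2 drops from a triple to a double bond. As drawn, from left to right, this step is a Diels-Alder reaction with an alkyne as the dienophile. Turning an acyl group about its bond to the alkyne carbon can give more than one saddle point, and only one of them is given here, so its barrier is not shown to be the lowest; a check of eight reactions of amide, aldehyde, trifluoromethyl ketone and diester alkynes (b3lyp-d3bj with def2-svp, up to five starts each) found two to four, the two lowest about the same in height on six, close on two.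

The forecaster reasoned that an alkyne addition would be demanding because the linear alkyne would have to bend. The forecaster judged the electronic match to be poor. It reasoned that the amide group would activate the alkyne, but that the cyano group on C4 would drain partner A. Two electron-poor partners should react sluggishly, and a plain diene with an activated alkyne should meet a lower barrier. The forecaster expected the two forming bonds to be unequal at the transition state. C1-C5 should be the shorter because it would join the unsubstituted end of partner A, which the forecaster mistook for the more nucleophilic end (the cyano group makes it the electrophilic one), to the amide-bearing alkyne carbon. C4-C2 should lag because it would involve the encumbered, cyano-bearing carbon. The forecaster reasoned that an exothermic step still carrying a barrier should have a central transition state.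

As for the course of the computed path, the path runs in one stage, and along the path C1-C5 and C4-C2 change together. Unless something else is named, barriers are counted from the separated molecules and given in electronic energy, in the gas phase, at ωB97M-V/def2-TZVP//B3LYP-D3(BJ)/def2-SVP. Between the two sides of the step the calculation places a reaction energy of -60.9 kcal/mol between the separate, relaxed molecules of the two sides, in electronic energy at ωB97M-V/def2-TZVP//B3LYP-D3(BJ)/def2-SVP in the gas phase. On the height of the barrier, one set of structures, the saddle point and the minima on both sides as optimised at B3LYP-D3(BJ)/def2-SVP, gives a barrier in electronic energy above the separated molecules in the gas phase of 16.2 kcal/mol at B3LYP-D3(BJ)/def2-SVP, 20.0 kcal/mol at M06-2X/6-311+G(d,p), 16.6 kcal/mol at PBE0-D3(BJ)/def2-TZVP, 20.3 kcal/mol at ωB97X-D/def2-SVP and 21.4 kcal/mol at ωB97M-V/def2-TZVP. The blind forecast of 27.0 kcal/mol for the barrier in electronic energy above the separated molecules at ωB97M-V/def2-TZVP//B3LYP-D3(BJ)/def2-SVP in the gas phase was 5.6 kcal/mol too high.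

The next question is what the two partners pay in shape on the way to the transition state. The electronic distortion energy of partner A at B3LYP-D3(BJ)/def2-SVP in the gas phase, 18.9 kcal/mol, is larger than that of partner B, 11.0 kcal/mol. Between the partners the calculation finds an electronic interaction energy of -13.6 kcal/mol between the two distorted partners at the transition state at B3LYP-D3(BJ)/def2-SVP in the gas phase. In the frontier orbitals of the isolated partners, the gap from the HOMO of partner B to the LUMO of partner A at B3LYP-D3(BJ)/def2-SVP, 4.5 eV, is smaller than the gap from the HOMO of partner A to the LUMO of partner B at B3LYP-D3(BJ)/def2-SVP, 6.2 eV.

The geometry of the transition state comes next, one forming bond at a time. The optimised structure has C1-C5 measuring 2.26 Å at the transition state. The forecast of 2.20 Å for C1-C5 was 0.06 Å too short, which counts as a hit. The second forming bond appears with C4-C2 measuring 2.30 Å. The forecast of 2.35 Å for C4-C2 was 0.05 Å too long, which counts as a hit. For scale, the path closes with C1-C5 measuring 1.50 Å at the product end of the path and C4-C2 measuring 1.51 Å.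

By bond order is meant the Wiberg bond order in the IAO basis, by charge the IAO charge, at B3LYP-D3(BJ)/def2-SVP. The forming bonds in this structure carry a C1-C5 bond order of 0.30 at the transition state and a C4-C2 bond order of 0.29. The alkyne bond stands at a C5-C2 bond order of 2.47. Along the chain of partner A the calculation has a C1-C6 bond order of 1.53, a C8-C4 bond order of 1.45 and a C6-C8 bond order of 1.38. How far the step has come along the path is a question for the forming bonds. The two forming bonds have made 29% of their change in bond order on average. The blind forecast that the transition state would be central does not hold: the transition state is early.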